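Note to self on this one: read the drawing slowly. The reactant `C[C@@]1(S(C)(=O)=O)C[C@H:2]2[N:4]=[N:5][C@:9]1(C)[N:8]=[N:7]2` has two bridgehead carbons, C2 and C9, joined by three bridges of two atoms each. One bridge is N7 and N8, drawn with a double bond between them, N7 on C2 and N8 on C9. The second is N4 and N5, also drawn double, N4 on C2 and N5 on C9. The third is all carbon: a methylene group on C2, then a quaternary carbon on C9 that carries a methyl group and a methylsulfonyl group. So the sulfonyl group stands one carbon away from C9 and sits on no reacting atom. C9 itself bears a methyl group, and C2 bears one hydrogen.

The products are `C[C:9]1=[N:8][N:7]=[CH:2]C[C@@]1(C)S(C)(=O)=O` and `[N:4]#[N:5]`. The bridge of N4 and N5 leaves as dinitrogen, and the remaining ring holds C2, N7, N8, C9 and the two carbons of the all-carbon bridge. Two bonds break, C9-N5 and N4-C2. N5-N4 is drawn double in the reactant and triple in the product. In the remaining ring, C9-N8 rises to a double bond, C2-N7 rises to a double bond, and N7-N8 drops to a single bond. No new bond joins atoms that were apart in the reactant: each change is a break or a change of order.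

What is open? How high is the barrier? Where on the path does the transition state lie? Do the two breaking bonds change together or one after the other? The carbons at their ends differ, with a methyl group on one and a hydrogen on the other, so how far apart do the two bonds run along the path?

Two conventions for everything below. By bond order is meant the Wiberg bond order in the IAO basis, by charge the IAO charge. Unless something else is named, an energy here is an electronic energy at B3LYP-D3(BJ)/def2-SVP in the gas phase, and a barrier is counted from the minimum at the reactant end of the path.

Near the reactant end, the thing to look at is the pair of carbon-nitrogen bonds that must break, and on the computed path 2% into the stretch of the path in which the bonds change, the electronic energy at B3LYP-D3(BJ)/def2-SVP in the gas phase stands at 1.4 kcal/mol above the minimum at the reactant end of the path; C9-N5 is 1.58 Å long (bond order 0.86), N4-C2 is 1.52 Å long (0.91).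

Next comes the top of the climb, the saddle point. The computed barrier comes out as a 7.3 kcal/mol barrier in electronic energy above the minimum at the reactant end of the path at B3LYP-D3(BJ)/def2-SVP in the gas phase, and beside it stands a 10.5 kcal/mol barrier in electronic energy above the minimum at the reactant end of the path at ωB97M-V/def2-TZVP//B3LYP-D3(BJ)/def2-SVP in the gas phase.

Where is that saddle point on the path? In the calculation, the transition state lies at 27% of the stretch of the path in which the bonds change. Judged by how far the bond changes have come, the transition state is early.

Now the two breaking bonds, each taken on its own. For this pair, C9-N5 is half changed at 33% of the stretch of the path in which the bonds change, and N4-C2 is half changed at 36% of that stretch. As for the shape of the path, along the path the bonds change in one stage.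

Then on to the product end, where the pair N4 and N5 is leaving, and the calculation has it that 98% into the stretch of the path in which the bonds change, the electronic energy at B3LYP-D3(BJ)/def2-SVP in the gas phase stands at 23.7 kcal/mol below the minimum at the reactant end of the path; C9-N5 is 2.42 Å long (bond order 0.05), N4-C2 is 2.48 Å long (0.05).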